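Student: How high is the barrier for losing water from `NC(=O)N(N)CO` in a single motion, and what does the transition state look like?

Tutor: Let me begin with what a forecaster thought on seeing only the structures. The forecaster pictured the step as an elimination of water across three atoms. To the forecaster the product looked like a charge-separated species, one that should be costly to make from the neutral starting molecule. The forecaster reasoned that a step with so costly a product should have a saddle point resembling that product, so it expected the transition state to be late. It expected the carbon-oxygen bond to be stretched a good way there, and it expected the new oxygen-hydrogen bond to be close to made. The forecaster argued that the hydrogen would have to cross a small ring. It thought that such a ring would leave no room for a straight transfer, and that this would add to the cost. The carbamoyl group was mistakenly thought to help somewhat with the positive charge developing on the central nitrogen, though as an electron acceptor it in fact destabilises that charge. The forecaster judged that the leaving hydroxyl group would have to be protonated in the same motion. It also reasoned that the negatively charged carbon end would have no substituent to steady it. From all this the forecaster concluded that the barrier should be high.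

Now the structures themselves, with labels: `NC(=O)[N:9]([NH2:8])[CH2:5][OH:2]>>[H]/[N:8]=[N+:9](\C(N)=O)[CH2-:5].[OH2:2]`. The hydroxyl oxygen O2 sits on the methylene carbon C5, which is bonded to N9. N9 also carries the carbamoyl group and the amino nitrogen N8, and N8 bears H8. In the step O2-H8 forms, while C5-O2 breaks and N8-H8 breaks. The products are `[H]/[N:8]=[N+:9](/[CH2-:5])C(N)=O` and water. The atoms N8, N9, C5, O2 and H8 make up the ring of five atoms at the transition state.

Start with the hydrogen in transit. The optimised saddle point has O2-H8 at 1.21 Å at the transition state, and the forecast of 1.20 Å for O2-H8 came out 0.01 Å too short, which counts as a hit. The bond that H8 is leaving starts as N8-H8 at 1.02 Å at the reactant end of the path and appears as N8-H8 at 1.34 Å at the transition state. Next comes the bond to the leaving oxygen. It begins as C5-O2 at 1.41 Å at the reactant end of the path, and the calculation finds C5-O2 at 2.11 Å at the transition state. On this distance, the forecast of 2.00 Å for C5-O2 came out 0.11 Å too short, which counts as a hit.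

How far have the bonds come? A word on terms is needed here: by bond order is meant the Wiberg bond order in the IAO basis, by charge the IAO charge, at B3LYP-D3(BJ)/def2-SVP. Taking them one at a time, O2-H8 stands at 61% of its change in bond order at the transition state, N8-H8 stands at 60% of its change in bond order and C5-O2 stands at 67% of its change in bond order. On average the three forming and breaking bonds stand at 62% of their change in bond order. As for where the saddle point lies on the path, the blind forecast that the transition state would be late holds: the transition state is late. The path runs in one stage, with a synchronicity of 0.97 at the transition state.

That leaves the energies, and a convention for them: unless something else is named, an energy here is an electronic energy at ωB97M-V/def2-TZVP on geometries from B3LYP-D3(BJ)/def2-SVP in the gas phase, and a barrier is counted from the minimum at the reactant end of the path. The two ends of the path are separated by a 42.3 kcal/mol reaction energy in electronic energy between the minima at the two ends of the path at ωB97M-V/def2-TZVP//B3LYP-D3(BJ)/def2-SVP in the gas phase. The climb to the saddle point comes out as a 66.2 kcal/mol barrier in electronic energy above the minimum at the reactant end of the path at ωB97M-V/def2-TZVP//B3LYP-D3(BJ)/def2-SVP in the gas phase. The blind forecast of 48.0 kcal/mol for the barrier in electronic energy above the minimum at the reactant end of the path at ωB97M-V/def2-TZVP//B3LYP-D3(BJ)/def2-SVP in the gas phase came out 18.2 kcal/mol too low.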